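Which groups sit on and next to the reacting atoms in `[BH3-:6][NH3+:8].CCO[C@H](C)[CH:5]=[O:1]>>[BH2:6][NH2:8].CCO[C@H](C)[CH2:5][OH:1]`?

The step drawn here, read from left to right, is a transfer of two hydrogens from an amine borane to a carbonyl group.

In the amine borane, B6 carries three hydrogens, H6 among them, and a formal negative charge. N8, bonded to B6, carries three hydrogens, H8 among them, and a formal positive charge. In the carbonyl partner, C5 bears one hydrogen and is double-bonded to O1, which holds no hydrogen. The neighbour of C5 is a stereogenic carbon bearing a methyl group, an ethoxy group and a hydrogen.

Which bonds change? H6 passes from B6 to C5: B6-H6 breaks and H6-C5 forms. H8 passes from N8 to O1: H8-N8 breaks and H8-O1 forms. C5-O1 drops to a single bond.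

What stands at these atoms on the product side? C5 is a methylene carbon carrying the former H6, and O1 is a hydroxyl oxygen carrying the former H8. B6 and N8 each carry two hydrogens and no formal charge.

No structure was relaxed in a solvent model: each such model acts on the gas-phase geometries as they are; the level is B3LYP-D3(BJ)/def2-SVP throughout, and the kind of energy is electronic; a barrier is counted from the separated molecules.

This step has a barrier of 5.1 kcal/mol in a conductor-like polarizable continuum model of acetonitrile and one of 6.4 kcal/mol in the SMD (solvation model based on density) continuum model of acetonitrile: a change of +1.3 kcal/mol.

In the class as counted, 292 steps, the median of the shifts is +1.4 kcal/mol, and +1.1 kcal/mol to +1.6 kcal/mol is the span of eight in ten; this step belongs to those counted and lies within that span.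

When a further step of the class is taken up, the barrier in the SMD model of acetonitrile is estimated as the one in the conductor-like model of acetonitrile plus 1.4 kcal/mol; the margin that goes with the estimate is 0.3 kcal/mol, the farthest that the span runs from its median; the margin takes up the spread of the shift: how near a continuum model comes to a real solvent is another matter.

For the step at hand, 5.1 kcal/mol plus 1.4 kcal/mol gives 6.5 kcal/mol; in the SMD model of acetonitrile the calculation finds 6.4 kcal/mol; the two lie 0.1 kcal/mol apart, inside the margin; had nothing been added, 1.3 kcal/mol would lie between the two.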